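`CCC[C:6](=[C:10]=[O:3])[C:7](C)=[O:5].CO[C:8]#[CH:2]`

O5-C8 and C10-C2 are the two bonds you have to make in this step, and here it is as drawn: `CCC[C:6](=[C:10]=[O:3])[C:7](C)=[O:5].CO[C:8]#[CH:2]>>CCC[c:6]1[c:10](=[O:3])[cH:2][c:8](OC)[o:5][c:7]1C`. The step drawn here, read from left to right, is a [4+2] cycloaddition of an alpha-oxoketene with an alkyne to a 4H-pyran-4-one. What are you holding on the left? The alpha-oxoketene, `CCC[C:6](=[C:10]=[O:3])[C:7](C)=[O:5]`, has its ketene carbon C10 doubly bonded to O3 and to C6. C6 carries a propyl chain and also C7, the carbonyl carbon of an acetyl group, with O5 as its oxygen and a methyl group on it. The alkyne, `[CH:2]#[C:8]OC`, has a methoxy group on C8, attached through its oxygen, and one hydrogen on C2. And on the right? The product, `CCC[c:6]1[c:7](C)[o:5][c:8](OC)[cH:2][c:10]1=[O:3]`, is a six-membered ring of O5, C7, C6, C10, C2 and C8, with O3 as a carbonyl oxygen on C10. Each new bond joins an atom of one molecule to an atom of the other. Which bonds are gone? You will find no pair of atoms bonded on the left that comes apart on the right; what is lost is bond order, as drawn. O5-C7 drops to a single bond, and C6-C10 likewise. C8-C2 drops from a triple to a double bond. And C7-C6? It rises to a double bond. Each reaction energy is taken between the separate, relaxed molecules of the two sides; one set of geometries, optimised at B3LYP-D3(BJ)/def2-SVP, serves both levels; the energies are electronic, in the gas phase. At B3LYP/def2-SVP this step's reaction energy is -71.4 kcal/mol; at B3LYP-D3(BJ)/def2-SVP it is -77.0 kcal/mol: a shift of -5.6 kcal/mol. In this class, with 277 steps counted, the median shift is -6.0 kcal/mol and eight of ten fall between -7.2 kcal/mol and -4.8 kcal/mol; among those counted, this step lies inside that span. On a further step of the class, the class's rule gives that step's reaction energy at B3LYP-D3(BJ)/def2-SVP as the one at B3LYP/def2-SVP less 6.0 kcal/mol, with a margin of 1.2 kcal/mol (how far that span reaches from its median); it is the shift's spread that the margin measures: how near either level comes to the true value is another matter. Applied to this step, the rule turns -71.4 kcal/mol into -77.4 kcal/mol (less 6.0 kcal/mol); the calculation at B3LYP-D3(BJ)/def2-SVP has -77.0 kcal/mol, a gap of 0.4 kcal/mol, inside the margin.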